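Two things catch a synthetic chemist's eye in this drawing: a boron with hydrogens on it, tied to a carbonyl oxygen, and a fluorinated aromatic ring on the carbonyl carbon. The reaction as drawn is `Fc1cc(F)cc(/[CH:7]=[O+:8]/[BH3-:6])c1>>Fc1cc(F)cc([CH2:7][O:8][BH2:6])c1`. The step drawn here, read from left to right, is a hydride shift from boron to carbon in the Lewis adduct of a borane and a carbonyl compound.

The reactant is a single molecule: a benzaldehyde carrying two ring fluorines, with its oxygen O8 bound to the boron B6. B6 carries three hydrogens, and H6 is one of them. O8 has just two neighbours, B6 and C7. C7 is the aldehyde carbon, with one hydrogen of its own, the aromatic ring on one side and a double bond to O8 on the other. The aromatic ring has six carbons, and each fluorine stands meta to the ring carbon that holds C7, with one ring carbon between them. The formal charges are drawn as a plus on O8 and a minus on B6. The chain from H6 to C7 runs through B6 and O8.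

Four bonds are involved. The B6-H6 bond breaks and the H6-C7 bond forms. C7-O8 drops to a single bond. B6-O8 is drawn as a single line on both sides of the arrow. The aromatic ring and its fluorines are drawn the same on both sides. In the product, C7 bears two hydrogens, the former H6 among them, along with the ring and O8, while B6 bears two hydrogens and O8, and the formal charges are gone.

Gas phase, electronic energies, barriers from the reactant at its lowest located minimum; the geometries come from B3LYP-D3(BJ)/def2-SVP. The barrier of this step: 13.6 kcal/mol at M06-2X/def2-TZVP; 13.4 kcal/mol at ωB97M-V/def2-TZVP; the move, -0.2 kcal/mol. The 120 steps of its class computed alike show 0.0 kcal/mol in the median for that change, eight of ten between -0.3 kcal/mol and +0.4 kcal/mol: this step lies inside that span. The class's median move, 0.0 kcal/mol, is small: what counts on a next step of this class computed alike is the allowance: the barrier at M06-2X/def2-TZVP with the median added came within 0.4 kcal/mol of the barrier at ωB97M-V/def2-TZVP in eight of ten or more of these steps. For this step too the sum came within the allowance: 13.6 kcal/mol, 0.2 kcal/mol from its barrier at ωB97M-V/def2-TZVP; with nothing added the two barriers lie 0.2 kcal/mol apart; this step is itself among the 120 steps counted.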